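The reaction as drawn, `O=[C:8]1[CH:3]=[C:9](C(F)(F)F)[C@@H:4]1c1ccoc1>>O=[C:8]=[CH:3]/[C:9](C(F)(F)F)=[CH:4]/c1ccoc1`, starts from a four-membered carbon ring with a ketone oxygen. Inside that ring the carbonyl carbon C8 is bonded to C3 and C4, C4 carries a hydrogen and a furan ring, C9 carries the trifluoromethyl group, and C3 and C9 share the double bond. Going to the right-hand structure, C8-C4 breaks, C8-C3 rises to a double bond, C9-C4 rises to a double bond, and C3-C9 drops to a single bond. The step drawn here, read from left to right, is an electrocyclic ring opening of a cyclobutenone to a vinylketene.

The forecaster reasoned that opening the four-membered ring would release energy, and that turning a ketone carbonyl into a ketene would largely pay it back. It reasoned that the furan ring would gain conjugation with the new double bond and the ketene. It judged that the trifluoromethyl group would be better tolerated on the open alkene carbon than on a ring alkene. The forecaster concluded that the open form would lie close to the ring form in electronic energy and marginally above it. The forecaster reasoned that the furan ring would lower the barrier by beginning to conjugate in the transition state and by stabilizing radical character at C4. It expected the trifluoromethyl group to have little effect on the activation.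

Energies are given in electronic energy at ωB97M-V/def2-TZVP//B3LYP-D3(BJ)/def2-SVP in the gas phase, unless something else is named, and a barrier is counted from the minimum at the reactant end of the path. For this step the calculation gives a 24.3 kcal/mol barrier in electronic energy above the minimum at the reactant end of the path at ωB97M-V/def2-TZVP//B3LYP-D3(BJ)/def2-SVP in the gas phase. On the height of the saddle point: the blind forecast of 27.0 kcal/mol for the barrier in electronic energy above the minimum at the reactant end of the path at ωB97M-V/def2-TZVP//B3LYP-D3(BJ)/def2-SVP in the gas phase lies 2.7 kcal/mol over the calculated value. Next comes a 22.7 kcal/mol barrier in electronic energy with zero-point energy above the minimum at the reactant end of the path at ωB97M-V/def2-TZVP//B3LYP-D3(BJ)/def2-SVP in the gas phase. One rung further stands a 22.6 kcal/mol barrier in enthalpy above the minimum at the reactant end of the path at ωB97M-V/def2-TZVP//B3LYP-D3(BJ)/def2-SVP in the gas phase. The ladder continues with a 23.4 kcal/mol barrier in free energy (harmonic, 1 atm) above the minimum at the reactant end of the path at ωB97M-V/def2-TZVP//B3LYP-D3(BJ)/def2-SVP in the gas phase. Another treatment of the soft vibrations yields a 23.0 kcal/mol barrier in free energy (low modes after Grimme, 1 atm) above the minimum at the reactant end of the path at ωB97M-V/def2-TZVP//B3LYP-D3(BJ)/def2-SVP in the gas phase. A standard state names the pressure or concentration to which a free energy refers, and for dissolved species that reference is a fixed molar concentration. On the molar reference the two values are a 23.4 kcal/mol barrier in free energy (harmonic, 1 M) above the minimum at the reactant end of the path at ωB97M-V/def2-TZVP//B3LYP-D3(BJ)/def2-SVP in the gas phase and a 23.0 kcal/mol barrier in free energy (low modes after Grimme, 1 M) above the minimum at the reactant end of the path at ωB97M-V/def2-TZVP//B3LYP-D3(BJ)/def2-SVP in the gas phase.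

The path ends at the open structure `O=C=C/C(=C/c1ccoc1)C(F)(F)F`, with a -3.0 kcal/mol reaction energy in electronic energy between the minima at the two ends of the path at ωB97M-V/def2-TZVP//B3LYP-D3(BJ)/def2-SVP in the gas phase. The blind forecast of 1.0 kcal/mol for the reaction energy in electronic energy between the minima at the two ends of the path at ωB97M-V/def2-TZVP//B3LYP-D3(BJ)/def2-SVP in the gas phase lies 4.0 kcal/mol over the calculated value. For the same step the calculation also offers a -7.0 kcal/mol reaction energy in electronic energy between the minima at the two ends of the path at B3LYP-D3(BJ)/def2-SVP in the gas phase.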